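The bonds to make and break in `C1COC([c:13]2[cH:2][cH:8][cH:10][c:4]([O:7][CH2:11][CH:9]=[CH2:1])[cH:5]2)O1>>C1COC([C:13]2=[CH:5][C:4](=[O:7])[C@H:10]([CH2:1][CH:9]=[CH2:11])[CH:8]=[CH:2]2)O1` are C10-C1, which forms, and O7-C11, which breaks. In the reactant, O7 links C4 of the benzene ring to the allyl chain C11, C9, C1, and C10 is a ring carbon bonded to C4. The five-membered ring with two oxygens on C13 is drawn alike on both sides. In the drawn product, C4-O7 rises to a double bond, C11-C9 rises to a double bond and C9-C1 drops to a single bond. Within the carbocycle, C8-C2 and C13-C5 rise to double bonds, while C10-C4, C4-C5, C10-C8 and C2-C13 drop to single bonds. C10 now carries the allyl chain through C1. The step drawn here, read from left to right, is a Claisen-type [3,3]-sigmatropic rearrangement of an allyl vinyl or allyl aryl ether, sulfide or amine. The saddle point and the minima on both sides were optimised at B3LYP-D3(BJ)/def2-SVP, and every other level here is a single point on those structures. At the saddle point, six of the labelled atoms form a ring, and that ring is a chair. How high is the barrier, what is the reaction energy, and how far do these numbers differ from level to level? Unless something else is named, an energy here is an electronic energy at B3LYP-D3(BJ)/def2-SVP in the gas phase and a barrier is counted from the reactant at its lowest located minimum. The calculation finds a 35.0 kcal/mol barrier in electronic energy above the reactant at its lowest located minimum at B3LYP-D3(BJ)/def2-SVP in the gas phase. For the overall step, it yields a reaction energy of 10.6 kcal/mol in electronic energy between the reactant and the product, each at its lowest located minimum at B3LYP-D3(BJ)/def2-SVP in the gas phase.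

The first single point is B3LYP/6-31G(d). The saddle point now comes out with a 36.0 kcal/mol barrier in electronic energy above the reactant at its lowest located minimum at B3LYP/6-31G(d)//B3LYP-D3(BJ)/def2-SVP in the gas phase. The step carries a reaction energy of 11.1 kcal/mol in electronic energy between the reactant and the product, each at its lowest located minimum at B3LYP/6-31G(d)//B3LYP-D3(BJ)/def2-SVP in the gas phase. From B3LYP-D3(BJ)/def2-SVP to B3LYP/6-31G(d)//B3LYP-D3(BJ)/def2-SVP the barrier, counted from the reactant at its lowest located minimum, moves by 1.0 kcal/mol: the two values count as about the same; both barriers are in electronic energy in the gas phase.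

Next come two levels that differ in basis set alone. The first of the pair assigns the saddle point a 39.3 kcal/mol barrier in electronic energy above the reactant at its lowest located minimum at ωB97X-D/6-311+G(d,p)//B3LYP-D3(BJ)/def2-SVP in the gas phase. For the step it has a reaction energy of 7.1 kcal/mol in electronic energy between the reactant and the product, each at its lowest located minimum at ωB97X-D/6-311+G(d,p)//B3LYP-D3(BJ)/def2-SVP in the gas phase. From B3LYP-D3(BJ)/def2-SVP to ωB97X-D/6-311+G(d,p)//B3LYP-D3(BJ)/def2-SVP the barrier, counted from the reactant at its lowest located minimum, rises by 4.3 kcal/mol; both barriers are in electronic energy in the gas phase. The second of the pair assigns a 40.7 kcal/mol barrier in electronic energy above the reactant at its lowest located minimum at ωB97X-D/def2-TZVP//B3LYP-D3(BJ)/def2-SVP in the gas phase. Its figure for the step is a reaction energy of 8.5 kcal/mol in electronic energy between the reactant and the product, each at its lowest located minimum at ωB97X-D/def2-TZVP//B3LYP-D3(BJ)/def2-SVP in the gas phase. From B3LYP-D3(BJ)/def2-SVP to ωB97X-D/def2-TZVP//B3LYP-D3(BJ)/def2-SVP the barrier, counted from the reactant at its lowest located minimum, rises by 5.7 kcal/mol; both barriers are in electronic energy in the gas phase.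

ωB97M-V/def2-TZVP uses the basis set of that second level. The saddle point here has a 40.6 kcal/mol barrier in electronic energy above the reactant at its lowest located minimum at ωB97M-V/def2-TZVP//B3LYP-D3(BJ)/def2-SVP in the gas phase. The step has a reaction energy of 8.7 kcal/mol in electronic energy between the reactant and the product, each at its lowest located minimum at ωB97M-V/def2-TZVP//B3LYP-D3(BJ)/def2-SVP in the gas phase. From B3LYP-D3(BJ)/def2-SVP to ωB97M-V/def2-TZVP//B3LYP-D3(BJ)/def2-SVP the barrier, counted from the reactant at its lowest located minimum, rises by 5.6 kcal/mol; both barriers are in electronic energy in the gas phase.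

The remaining level, M06-2X/6-311+G(d,p), uses the basis set of the first of the pair. Its saddle point stands at a 40.2 kcal/mol barrier in electronic energy above the reactant at its lowest located minimum at M06-2X/6-311+G(d,p)//B3LYP-D3(BJ)/def2-SVP in the gas phase. The step comes to a reaction energy of 10.1 kcal/mol in electronic energy between the reactant and the product, each at its lowest located minimum at M06-2X/6-311+G(d,p)//B3LYP-D3(BJ)/def2-SVP in the gas phase. From B3LYP-D3(BJ)/def2-SVP to M06-2X/6-311+G(d,p)//B3LYP-D3(BJ)/def2-SVP the barrier, counted from the reactant at its lowest located minimum, rises by 5.2 kcal/mol; both barriers are in electronic energy in the gas phase.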